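Student: When people quote "the barrier" of a step, which number do they mean, and how many numbers can one saddle point have?

Tutor: Let's take one case, and start from the drawing: `N#C[C:7]#[N+:8][O-:1].CC[C:3](C)=[S:9]>>CC[C@@:3]1(C)[O:1][N:8]=[C:7](C#N)[S:9]1`. On the left, C7 carries a cyano group and is triple-bonded to N8, and N8 bears O1. N8 has a formal positive charge and O1 a formal negative one. In the second molecule, C3 carries a methyl group and an ethyl group and is double-bonded to S9. As drawn, from left to right, this step is a 1,3-dipolar cycloaddition of a nitrile oxide to a thiocarbonyl group. C7-S9 forms, O1-C3 forms, C7-N8 drops to a double bond, and S9-C3 drops to a single bond. The product holds a five-membered ring of C3, O1, N8, C7 and S9.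

Three questions are open. How high is the saddle point on this path? In which kind of energy do we count? From which zero? First we need a convention: unless something else is named, an energy here is an electronic energy at ωB97M-V/def2-TZVP on geometries from B3LYP-D3(BJ)/def2-SVP in the gas phase and a barrier is counted from the separated molecules. On that footing, the calculation gives a barrier of 6.7 kcal/mol at ωB97M-V/def2-TZVP//B3LYP-D3(BJ)/def2-SVP in the gas phase, in electronic energy, above the separated molecules.

Now go through the kinds of energy, one at a time. With zero-point energy included, the step has a barrier of 6.5 kcal/mol at ωB97M-V/def2-TZVP//B3LYP-D3(BJ)/def2-SVP in the gas phase, in electronic energy with zero-point energy, above the separated molecules. Next in line stands a barrier of 6.2 kcal/mol at ωB97M-V/def2-TZVP//B3LYP-D3(BJ)/def2-SVP in the gas phase, in enthalpy, above the separated molecules.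

The next quantity is the one that enters the rate constant in transition-state theory: the difference in thermodynamic potential, at constant temperature and pressure, between the transition state and the reactants in their standard state. The harmonic treatment yields a barrier of 17.3 kcal/mol at ωB97M-V/def2-TZVP//B3LYP-D3(BJ)/def2-SVP in the gas phase, in free energy (harmonic, 1 atm), above the separated molecules. Treating the low modes after Grimme yields a barrier of 17.9 kcal/mol at ωB97M-V/def2-TZVP//B3LYP-D3(BJ)/def2-SVP in the gas phase, in free energy (low modes after Grimme, 1 atm), above the separated molecules.

The standard state is the last setting to change. The harmonic treatment now comes to a barrier of 15.4 kcal/mol at ωB97M-V/def2-TZVP//B3LYP-D3(BJ)/def2-SVP in the gas phase, in free energy (harmonic, 1 M), above the separated molecules. The treatment after Grimme comes to a barrier of 16.0 kcal/mol at ωB97M-V/def2-TZVP//B3LYP-D3(BJ)/def2-SVP in the gas phase, in free energy (low modes after Grimme, 1 M), above the separated molecules.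

So far, every count has started from the separated molecules. The two partners also form a complex, and that minimum at the reactant end of the path is a starting point of its own. Counted from there, the calculation has a barrier of 10.9 kcal/mol at ωB97M-V/def2-TZVP//B3LYP-D3(BJ)/def2-SVP in the gas phase, in electronic energy, above the complex of the two partners. The free-energy counterpart is a barrier of 12.7 kcal/mol at ωB97M-V/def2-TZVP//B3LYP-D3(BJ)/def2-SVP in the gas phase, in free energy (harmonic, 1 atm), above the complex of the two partners. How far apart do the two zeros lie? Counted from the complex of the two partners the barrier in electronic energy at B3LYP-D3(BJ)/def2-SVP in the gas phase is 6.0 kcal/mol higher than counted from the separated molecules. Keep basis-set superposition in mind: with a double-zeta basis, partners that sit close use each other's basis functions, so the complex and the saddle point both come out a few kcal/mol too low relative to the separated molecules.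

Where does the step lead? The path ends with a -44.5 kcal/mol reaction energy at ωB97M-V/def2-TZVP//B3LYP-D3(BJ)/def2-SVP in the gas phase, in electronic energy, between the minima at the two ends of the path. A second value is a -32.2 kcal/mol reaction energy at B3LYP-D3(BJ)/def2-SVP in the gas phase, in electronic energy, between the minima at the two ends of the path.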